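`N#CC[N:5]=[N+:7]=[N-:4].Cc1ccc(C[C:9]#[CH:2])cc1`

What barrier does this step have at each level of theory applied to one set of its structures, and how far does each value lie from the value at the level of the optimisation?

The ring of atoms in which the bonds change is, at the saddle point, a ring of five atoms, N5, N7 and N4 of the azide chain with C9 and C2 of the triple bond, in the reaction `N#CC[N:5]=[N+:7]=[N-:4].Cc1ccc(C[C:9]#[CH:2])cc1>>Cc1ccc(C[c:9]2[n:5](CC#N)[n:7][n:4][cH:2]2)cc1`. The step drawn here, read from left to right, is a 1,3-dipolar cycloaddition of an azide to an alkyne. In `N#CC[N:5]=[N+:7]=[N-:4]` N5 carries the cyanomethyl group, N7 stands in the middle of the chain and N4 is its end. In `[CH:2]#[C:9]Cc1ccc(C)cc1` C2 is the terminal carbon with its hydrogen, and C9 carries the methylene group of the methylbenzyl unit. Two bonds form, N5-C9 and N4-C2. The product `Cc1ccc(C[c:9]2[cH:2][n:4][n:7][n:5]2CC#N)cc1` holds a ring of five atoms, with the cyanomethyl group on N5 and the methylbenzyl group on the neighbouring C9.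

The saddle point and the minima on both sides were optimised at B3LYP-D3(BJ)/def2-SVP, and every other level named below is a single point on those structures. How high is the barrier at the level of the optimisation, and what energy separates the two ends of the path? Energies are given in electronic energy at B3LYP-D3(BJ)/def2-SVP in the gas phase and a barrier is counted from the complex of the two partners, unless something else is named. Here the calculation gives an 18.0 kcal/mol barrier at B3LYP-D3(BJ)/def2-SVP in the gas phase, in electronic energy, above the complex of the two partners. The step comes with a reaction energy of -67.8 kcal/mol at B3LYP-D3(BJ)/def2-SVP in the gas phase, in electronic energy, between the minima at the two ends of the path.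

What do the other levels give? Two of them use the basis set of the optimisation. The first of these yields a 19.3 kcal/mol barrier at B3LYP/def2-SVP//B3LYP-D3(BJ)/def2-SVP in the gas phase, in electronic energy, above the complex of the two partners. For the two ends of the path it has a reaction energy of -66.6 kcal/mol at B3LYP/def2-SVP//B3LYP-D3(BJ)/def2-SVP in the gas phase, in electronic energy, between the minima at the two ends of the path. Set against B3LYP-D3(BJ)/def2-SVP, B3LYP/def2-SVP//B3LYP-D3(BJ)/def2-SVP raises the barrier, counted from the complex of the two partners, by 1.3 kcal/mol; both barriers are in electronic energy in the gas phase. The second comes to a 17.6 kcal/mol barrier at PBE0-D3(BJ)/def2-SVP//B3LYP-D3(BJ)/def2-SVP in the gas phase, in electronic energy, above the complex of the two partners. Its two minima are separated by a reaction energy of -77.3 kcal/mol at PBE0-D3(BJ)/def2-SVP//B3LYP-D3(BJ)/def2-SVP in the gas phase, in electronic energy, between the minima at the two ends of the path. Set against B3LYP-D3(BJ)/def2-SVP, PBE0-D3(BJ)/def2-SVP//B3LYP-D3(BJ)/def2-SVP moves the barrier, counted from the complex of the two partners, by 0.4 kcal/mol: the two values count as about the same; both barriers are in electronic energy in the gas phase.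

Two levels remain, each with another basis set. One of them is new in both parts of its name. This single point returns a 24.7 kcal/mol barrier at M06-2X/6-311+G(d,p)//B3LYP-D3(BJ)/def2-SVP in the gas phase, in electronic energy, above the complex of the two partners. The two ends of the path stand at a reaction energy of -66.4 kcal/mol at M06-2X/6-311+G(d,p)//B3LYP-D3(BJ)/def2-SVP in the gas phase, in electronic energy, between the minima at the two ends of the path. Set against B3LYP-D3(BJ)/def2-SVP, M06-2X/6-311+G(d,p)//B3LYP-D3(BJ)/def2-SVP raises the barrier, counted from the complex of the two partners, by 6.7 kcal/mol; both barriers are in electronic energy in the gas phase. The last level keeps the first part of the name of the optimisation level and takes another basis set. The calculation arrives at a 16.8 kcal/mol barrier at B3LYP-D3(BJ)/6-31G(d)//B3LYP-D3(BJ)/def2-SVP in the gas phase, in electronic energy, above the complex of the two partners. The step then carries a reaction energy of -68.8 kcal/mol at B3LYP-D3(BJ)/6-31G(d)//B3LYP-D3(BJ)/def2-SVP in the gas phase, in electronic energy, between the minima at the two ends of the path. Set against B3LYP-D3(BJ)/def2-SVP, B3LYP-D3(BJ)/6-31G(d)//B3LYP-D3(BJ)/def2-SVP lowers the barrier, counted from the complex of the two partners, by 1.2 kcal/mol; both barriers are in electronic energy in the gas phase.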